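Question: how does the five-membered ring of `C[c:9]1[c:1](N)[nH][nH:8][c:6]1=[O:3]` contract to the three-membered ring of `CC(=C=O)C1(N)NN1`, where on the path does the transition state lie, and how high is the barrier?

Begin with the groups around the reacting atoms. C1 carries the amino group and is bonded to a ring nitrogen that takes no part in the exchange of bonds. That nitrogen is the neighbour of N8, which bears a hydrogen and is bonded to C6. C6 is the carbonyl carbon with O3 on it. C9 carries the methyl group and joins C1 to C6. In the product N8 is attached to C1, so a ring of C1 and the two nitrogens has closed. C6 is left with double bonds to C9 and to O3. Two bonds are exchanged as drawn: N8-C1 forms and N8-C6 breaks. The reacting atoms N8, C1, C9 and C6 make up a ring of four at the transition state.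

What would one expect from the structures alone? The forecaster reasoned that the reactant is a delocalized heterocycle whose conjugation would be given up in the product. It reasoned that a three-membered ring and a cumulated pair of double bonds should be costly to make, so the step should cost energy and the transition state should be late. The forecaster pictured a bridged arrangement in which N8 would be partly bonded to both carbons. On that ground it expected the two bonds to change together and the path to run in one stage. The forecaster thought that the amino group could help the carbonyl carbon only indirectly, so it expected no relief of the barrier from there.

Now follow the path. Two conventions come in here: energies are given in electronic energy at B3LYP-D3(BJ)/def2-SVP in the gas phase, unless something else is named, and a barrier is counted from the minimum at the reactant end of the path; the charges are IAO charges and the bond orders are of Wiberg's kind, in the IAO basis.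

Look at N8 and its two carbon partners at a point in the opening part of the stretch: at 25% of the stretch of the path in which the bonds change the electronic energy at B3LYP-D3(BJ)/def2-SVP in the gas phase is 47.3 kcal/mol above the minimum at the reactant end of the path, with N8-C1 at 2.19 Å (bond order 0.06), N8-C6 at 1.86 Å (0.68).

The next thing to look at is the same pair of distances close to the top of the profile, where at 75% of that stretch the energy is 84.2 kcal/mol, with N8-C1 at 1.90 Å (bond order 0.46), N8-C6 at 2.47 Å (0.13).

Where is the saddle point itself? In the calculation the transition state lies at 72% of the stretch of the path in which the bonds change. On its position, the blind forecast that the transition state would be late holds: judged by how far the bond changes have come, the transition state is late.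

Which of the two bonds is the further changed there? The calculation finds that at the transition state, N8-C1 is less advanced than N8-C6. The midpoints of the two changes can be placed on the path as well: N8-C6 is half changed at 39% of the stretch of the path in which the bonds change, and N8-C1 is half changed at 76% of that stretch. On the sequence, the blind forecast that the two bonds would change together along the path does not hold: along the path N8-C1 lags behind N8-C6. On the number of stages, the forecast that the path would run in one stage holds: along the path the bonds change in one stage.

How high is the top? For the climb the calculation gives a barrier of 84.5 kcal/mol in electronic energy above the minimum at the reactant end of the path at B3LYP-D3(BJ)/def2-SVP in the gas phase. A single-point energy on the same geometries gives a barrier of 82.3 kcal/mol in electronic energy above the minimum at the reactant end of the path at ωB97M-V/def2-TZVP//B3LYP-D3(BJ)/def2-SVP in the gas phase. As for the height, the blind forecast of 60.0 kcal/mol for the barrier in electronic energy above the minimum at the reactant end of the path at B3LYP-D3(BJ)/def2-SVP in the gas phase came out 24.5 kcal/mol too low.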